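`Fc1cccc([C:2]#[N+:1][O-:3])c1.COC(=O)[C:8]#[C:4]C(F)(F)F`

Notes to self, starting with the groups on the reacting atoms. C2 carries an aryl ring with a fluorine meta to the point of attachment, and that ring is its one substituent. Its other neighbour is N1, which is joined in turn to O3. On the other molecule, C8 carries a methyl ester through the ester's carbonyl carbon, and C4 carries a trifluoromethyl group. C4 and C8 are the two carbons of the triple bond, and neither bears a hydrogen.

The reaction as drawn: `Fc1cccc([C:2]#[N+:1][O-:3])c1.COC(=O)[C:8]#[C:4]C(F)(F)F>>COC(=O)[c:8]1[o:3][n:1][c:2](-c2cccc(F)c2)[c:4]1C(F)(F)F`.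

The step drawn here, read from left to right, is a 1,3-dipolar cycloaddition of a nitrile oxide to an alkyne.

In `Fc1cccc([C:2]#[N+:1][O-:3])c1` the chain C2, N1, O3 has a triple bond between C2 and N1, a positive formal charge on N1 and a negative formal charge on O3. In `COC(=O)[C:8]#[C:4]C(F)(F)F` the two ends of the triple bond carry different groups, so the two ways of joining the partners are distinct. The way drawn here pairs C2 with C4 and O3 with C8.

Two bonds form. C2-C4 joins the aryl-bearing carbon to the carbon with the trifluoromethyl group, and O3-C8 joins the oxygen to the carbon with the ester. C2-N1 and C4-C8 are drawn triple in the reactants and stand as ring bonds in the product.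

What is new in `COC(=O)[c:8]1[o:3][n:1][c:2](-c2cccc(F)c2)[c:4]1C(F)(F)F` is a five-membered ring with no formal charges, in which C2 bears the aryl ring, C4 the trifluoromethyl group and C8 the ester.

On geometries from B3LYP-D3(BJ)/def2-SVP throughout: electronic energies in the gas phase, with barriers from the separated molecules.

From M06-2X/def2-TZVP to ωB97M-V/def2-TZVP this step's barrier goes from 13.2 kcal/mol to 9.5 kcal/mol: by -3.7 kcal/mol.

Among the 118 steps of its class computed alike the median move is -3.0 kcal/mol; between -3.8 kcal/mol and -1.5 kcal/mol lie eight of ten: this step lies inside that span.

What to allow for on a next step of this class computed alike: 1.5 kcal/mol around the barrier at M06-2X/def2-TZVP with the class's median added, as in eight of ten or more of these steps.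

For this step too the sum came within the allowance: 10.2 kcal/mol, 0.7 kcal/mol from its barrier at ωB97M-V/def2-TZVP; with nothing added the two barriers lie 3.7 kcal/mol apart; this step is one of the 118 steps counted.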